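Let us walk through this case the way the forecaster met it. What could the forecaster see? The structures, the bonds that change, the level of theory, the medium and the question asked. What stayed hidden? Every number of the calculation. You start from the same place. Here is the reaction as drawn: `CC(C)C[S:5]C.C[C:6](=[O:7])[O:2][OH:4]>>CC(C)C[S@@:5](C)=[O:4].C[C:6]([OH:7])=[O:2]`.

The step drawn here, read from left to right, is an oxidation of a sulfide or thiophene at sulfur by a peracid. The barrier is computed for the neutral sulfide and the neutral peracid in the gas phase, so it gives no rate, and this step alone does not show how a sulfide compares with its sulfoxide.

Who takes part? Partner A is `C[S:5]CC(C)C`, which bears S5, and partner B is `C[C:6](=[O:7])[O:2][OH:4]`, which bears O2, O4, C6, O7 and H4.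

Read the drawing with me. S5 carries a methyl group and a branched four-carbon chain. In the other molecule, O4 stands between H4 and O2. O2 is joined to C6, the carbon that also bears a methyl group and is doubly bonded to O7. Now count the changes you can read off. Two bonds form, S5-O4 and H4-O7. Two bonds break, O4-H4 and O4-O2. Between the two sides, C6-O7 drops to a single bond and O2-C6 rises to a double bond.

What should happen, with only this drawing to go on? The forecaster reasoned that the two alkyl groups would make S5 a strong nucleophile. It argued that the weak oxygen-oxygen bond should offer a low-lying antibonding orbital to the sulfur lone pairs. The forecaster expected the acetyl group to make O2 a good leaving oxygen, and it thought O7 would be well placed to accept H4. The forecaster concluded that these features would help the step along. It reasoned that a strong sulfur-oxygen bond would replace a very weak oxygen-oxygen bond, and that the step should release a great deal of energy. It expected a transition state that would look like the reactants more than the products. The forecaster expected O4-O2 to be stretched in that structure, and it expected S5-O4 to remain long next to its final length. The forecaster guessed a figure for the barrier, a length for each of those two bonds and an early position on the path.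

Now to the calculation. One convention covers the energies from here on: unless something else is named, an energy here is an electronic energy at ωB97M-V/def2-TZVP on geometries from B3LYP-D3(BJ)/def2-SVP in the gas phase and a barrier is counted from the separated molecules. How does the step balance out from side to side? The calculation puts it at a reaction energy that comes to -44.6 kcal/mol in electronic energy between the separate, relaxed molecules of the two sides at ωB97M-V/def2-TZVP//B3LYP-D3(BJ)/def2-SVP in the gas phase.

Next question: how high is the climb? The calculation gives a barrier that comes to 14.7 kcal/mol in electronic energy above the separated molecules at ωB97M-V/def2-TZVP//B3LYP-D3(BJ)/def2-SVP in the gas phase. The blind forecast of 11.0 kcal/mol for the barrier in electronic energy above the separated molecules at ωB97M-V/def2-TZVP//B3LYP-D3(BJ)/def2-SVP in the gas phase lies 3.7 kcal/mol under the calculated value.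

How many stages does the path have? The path has a single stage.

Let us look at the transition state itself, taking the new sulfur-oxygen bond to begin with. The optimised structure has S5-O4 at 2.13 Å at the transition state. The forecast of 2.08 Å for S5-O4 is 0.05 Å shorter than the calculated value and counts as a hit. The path finishes with S5-O4 at 1.54 Å at the product end of the path.

Now the oxygen-oxygen bond that is breaking. Here the path opens with O4-O2 at 1.43 Å at the reactant end of the path, and next comes O4-O2 at 1.84 Å at the transition state. The forecast of 1.88 Å for O4-O2 is 0.04 Å longer than the calculated value and counts as a hit.

And the hydrogen on its way across? H4-O7 at the transition state, 1.66 Å, is longer than O4-H4, 1.01 Å. For scale, the path holds O4-H4 at 1.00 Å at the reactant end of the path and H4-O7 at 1.02 Å at the product end of the path.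

How far has each bond come? The bond orders are of Wiberg's kind, in the IAO basis and the charges are IAO charges, at B3LYP-D3(BJ)/def2-SVP. The two bonds to O4 that involve heavy atoms give you S5-O4 with a bond order of 0.46 at the transition state and O4-O2 with a bond order of 0.49. The two bonds to the travelling hydrogen give you O4-H4 with a bond order of 0.72 and H4-O7 with a bond order of 0.14. Around C6 you find O2-C6 with a bond order of 1.32 and C6-O7 with a bond order of 1.58.

Where does the electron density go? The gap from the HOMO of partner B to the LUMO of partner A at B3LYP-D3(BJ)/def2-SVP, 9.0 eV, is larger than the gap from the HOMO of partner A to the LUMO of partner B at B3LYP-D3(BJ)/def2-SVP, 5.5 eV. Partner A has given up 0.46 e of charge at the transition state, and partner B has taken up 0.46 e of charge at the transition state. S5 shows the shift with 0.10 e on S5 at the reactant end of the path, then 0.43 e on S5 at the transition state. O2 comes with -0.16 e on O2 at the reactant end of the path, then -0.36 e on O2 at the transition state.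

Now the share of each change that is done. S5-O4 stands at 40% of its change in bond order, and O4-O2 stands at 50% of its change in bond order. H4-O7 stands at 16% of its change in bond order, and O4-H4 stands at 7% of its change in bond order. On average the four forming and breaking bonds stand at 28% of their change in bond order. The blind forecast that the transition state would be early holds: the transition state is early.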